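Two bonds have to be made in `[CH:1]#[N+:3][NH-:2].Cc1ccc(S(=O)(=O)[C:5]#[N:4])cc1>>Cc1ccc(S(=O)(=O)[c:5]2[nH:2][n:3][cH:1][n:4]2)cc1`, C1-N4 and N2-C5, and no bond between two of the labelled atoms has to be broken outright. The step drawn here, read from left to right, is a 1,3-dipolar cycloaddition of a nitrile imine to a nitrile.

The nitrile imine is a chain of three heavy atoms, C1, N3 and N2. C1 carries one hydrogen and is joined to N3 by a triple bond as drawn. N3 carries the formal positive charge and is joined by a single bond to N2, which carries one hydrogen and the formal negative charge. Hydrogen is the sole substituent at C1 and at N2.

The nitrile partner is a sulfonyl cyanide. Its cyano group consists of C5 and N4, joined by a triple bond as drawn. N4 is the terminal atom of that group and carries no substituent. C5 is bonded directly to the sulfur of a sulfonyl group, and that sulfur bears two oxygen atoms and a benzene ring with a methyl group para to the sulfur.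

Each new bond links carbon to nitrogen. C1, the carbon end of the nitrile imine, meets N4, the nitrogen end of the cyano group. N2, the nitrogen end of the nitrile imine, meets C5, the carbon end of the cyano group, which is the atom that bears the sulfonyl group.

The product contains a five-membered ring of two carbon and three nitrogen atoms. Going round it, C5 is bonded to N2 and N4, C1 to N3 and N4, and N3 to N2. C1 and N2 each keep their hydrogen, C5 keeps the sulfonyl group, and N3 and N4 carry no substituent. The hydrogen-bearing N2 therefore stands next to the sulfonyl-bearing C5, and C1 stands between N3 and N4. The drawn triple bonds C1-N3 and N4-C5 are ring bonds of the product, and the product carries no formal charge on any atom.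

At the saddle point the reacting atoms C1, N3, N2, C5 and N4 form a ring of five atoms.

How far a bond has come means the share that it has made of its change in Wiberg bond order between the path's two ends; energies are electronic, at B3LYP-D3(BJ)/def2-SVP, in the gas phase, counted from the complex of the two partners. 7.8 kcal/mol is the barrier, -83.1 kcal/mol the reaction energy. The saddle point in numbers: C1-N4 2.40 Å (bond order 0.20) and N2-C5 2.08 Å (bond order 0.30). There the two forming bonds have come 19% of their way on the mean; in its class, 63 steps computed alike, the median is 17% and eight of ten lie between 16% and 18%: this step lies at the upper edge of that span, within a point of its end. Halved at the median of their reaction energies, -79.2 kcal/mol, these steps show a median of 17% at the saddle points of the more downhill half and of 17% in the other half: within a point of each other: in this class the two halves do not part; this step is of the more downhill half. Three classes computed alike, in the order of their median reaction energies, each with that median and with the median of how far the bonds have come at its saddle points: this step's class, 63 steps: -79.2 kcal/mol, 17%; a ring closure of an N-acyl nitrile imine to a 1,3,4-oxadiazole, 101 steps: -31.7 kcal/mol, 16%; a cheletropic loss of sulfur dioxide from a 2,7-dihydrothiepine 1,1-dioxide to a hexa-1,3,5-triene whose middle double bond is cis along the chain, 106 steps: +12.3 kcal/mol, 64%. In this step's class the bonds have come within one point of the class's median in eight of ten or more of the steps: so much to allow for on a next step of the class. At the more reliable ωB97M-V/def2-TZVP the median reaction energy for the ring closure of an N-acyl nitrile imine to a 1,3,4-oxadiazole would be about -41 kcal/mol in place of -31.7 kcal/mol. At ωB97M-V/def2-TZVP the median reaction energy for the cheletropic loss of sulfur dioxide from a 2,7-dihydrothiepine 1,1-dioxide to a hexa-1,3,5-triene whose middle double bond is cis along the chain would be about +22 kcal/mol in place of +12.3 kcal/mol.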